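What the forecaster could see was a drawing: the two molecules, the bonds that change, the level and the medium. It could not see any energy, any length or any bond order from the calculation. The step as drawn is `C[N-:3][N+:6]#[C:9]C(F)(F)F.C/[CH:8]=[CH:7]\C=O>>C[N:3]1[N:6]=[C:9](C(F)(F)F)[C@H:8](C)[C@@H:7]1C=O`. As drawn, from left to right, this step is a 1,3-dipolar cycloaddition of a nitrile imine to an alkene. Partner A is `C[N-:3][N+:6]#[C:9]C(F)(F)F`, which bears N3, N6 and C9, and partner B is `C/[CH:8]=[CH:7]\C=O`, which bears C7 and C8.

Reading the drawing as a chemist would, N3 carries a methyl group and C9 carries the trifluoromethyl group. N6 stands between these two atoms. On the other molecule, C8 carries a methyl group and C7 carries the aldehyde group. C9-C8 forms and N3-C7 forms, while C8-C7 drops to a single bond and N6-C9 drops from a triple to a double bond. The product is a five-membered ring of two nitrogens and three carbons.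

From the structures alone, the forecaster reasoned that C9 would be the nucleophilic end of the dipole and C8 the electrophilic carbon of the alkene. It expected C9-C8 to be the shorter of the two forming bonds at the saddle point. The forecaster thought that the trifluoromethyl group on C9 would temper that preference. It judged that a dipole and an alkene both short of electrons would favour neither frontier-orbital pairing strongly. The methyl group on C8 should make that carbon a little less electrophilic and push the barrier up. Two strong sigma bonds would replace two pi bonds, and the forecaster concluded that so exergonic a step should have an early transition state. With both forming bonds expected to be long at that point, the forecaster guessed a length for each, and it guessed a figure for the climb from the complex of the two partners.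

Now to the calculation. The path runs in one stage, and the saddle point shows a single imaginary frequency of 282i cm-1. Of the stretching of the two forming bonds in the imaginary mode, C9-C8 makes up 61%. This saddle point is the s-trans one: the oxygen of the carbonyl group on C7 lies on the side of its bond to C7 away from the double bond C8-C7.

The optimised structure has C9-C8 measuring 2.29 Å at the transition state. The forecast of 2.20 Å for C9-C8 is 0.09 Å shorter than the calculated value and counts as a hit. The same structure has N3-C7 measuring 2.51 Å. The forecast of 2.45 Å for N3-C7 is 0.06 Å shorter than the calculated value and counts as a hit. The finished ring has C9-C8 measuring 1.52 Å at the product end of the path and N3-C7 measuring 1.47 Å.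

How far have the bonds come at the saddle point? Here by bond order is meant the Wiberg bond order in the IAO basis, by charge the IAO charge, at B3LYP-D3(BJ)/def2-SVP. The calculation has C9-C8 with a bond order of 0.27 at the transition state and N3-C7 with a bond order of 0.15. Two bonds of the starting molecules stand at C8-C7 with a bond order of 1.59 and N3-N6 with a bond order of 1.56. C9-C8 has covered 26% of the way to its product bond order, and N3-C7 has covered 15% of the way to its product bond order. The two forming bonds have made 21% of their change in bond order on average. For the position of the saddle point along the path, the blind forecast that the transition state would be early holds: the transition state is early.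

On charge, partner A has given up 0.08 e of charge at the transition state, and partner B has taken up 0.08 e of charge at the transition state. Now the orbitals of the two molecules on their own. Partner A brings the HOMO of partner A at -7.0 eV at B3LYP-D3(BJ)/def2-SVP and the LUMO of partner A at -1.4 eV at B3LYP-D3(BJ)/def2-SVP. Partner B brings the HOMO of partner B at -6.9 eV at B3LYP-D3(BJ)/def2-SVP and the LUMO of partner B at -1.7 eV at B3LYP-D3(BJ)/def2-SVP. The gap from the HOMO of partner A to the LUMO of partner B at B3LYP-D3(BJ)/def2-SVP, 5.3 eV, and the gap from the HOMO of partner B to the LUMO of partner A at B3LYP-D3(BJ)/def2-SVP, 5.5 eV, are about the same.

Next comes the energy of the step, and here unless the sentence names something else, read every energy as free energy (low modes after Grimme, 1 M) at ωB97M-V/def2-TZVP on geometries from B3LYP-D3(BJ)/def2-SVP in the gas phase and every barrier as measured from the complex of the two partners. Getting the two molecules into shape is the price of entry: the electronic distortion energy of partner B at B3LYP-D3(BJ)/def2-SVP in the gas phase, 4.1 kcal/mol, is smaller than that of partner A, 10.5 kcal/mol. Once in that shape, the two meet with an electronic interaction energy of -16.3 kcal/mol between the two distorted partners at the transition state at B3LYP-D3(BJ)/def2-SVP in the gas phase. Across the whole step the calculation has a reaction energy that comes to -57.9 kcal/mol in free energy (low modes after Grimme, 1 M) between the minima at the two ends of the path at ωB97M-V/def2-TZVP//B3LYP-D3(BJ)/def2-SVP in the gas phase.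

That leaves the climb itself. On the geometries optimised at B3LYP-D3(BJ)/def2-SVP, the saddle point's and those of the minima on both sides, the barrier in free energy (low modes after Grimme, 1 M) above the complex of the two partners in the gas phase comes to 8.3 kcal/mol at B3LYP-D3(BJ)/def2-SVP, 11.4 kcal/mol at M06-2X/6-311+G(d,p), 10.0 kcal/mol at M06-2X/6-31G(d), 7.5 kcal/mol at PBE0-D3(BJ)/def2-SVP and 11.7 kcal/mol at ωB97M-V/def2-TZVP. The blind forecast of 18.5 kcal/mol for the barrier in free energy (low modes after Grimme, 1 M) above the complex of the two partners at ωB97M-V/def2-TZVP//B3LYP-D3(BJ)/def2-SVP in the gas phase lies 6.8 kcal/mol over the calculated value.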